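In `C[Si](C)(C)[C:3]1=[CH:6][CH2:2][C:8]1=O>>C[Si](C)(C)[C:3]([CH:6]=[CH2:2])=[C:8]=O` the bond to be broken is C8-C2. No bond has to be made between atoms that are apart in the reactant. The step drawn here, read from left to right, is an electrocyclic ring opening of a cyclobutenone to a vinylketene. The reactant is built on a four-membered ring of carbon atoms, which runs from C3 to C6, on to C2, on to C8 and back to C3. The ring's carbon-carbon double bond lies between C3 and C6. C3 bears a trimethylsilyl group, three methyl groups on one silicon atom, and carries no hydrogen. C6 bears one hydrogen. C2 is a methylene carbon with two hydrogens. C8 is the carbonyl carbon: it bears the oxygen through a double bond, and its two ring neighbours are C3 and C2. Neither structure carries a formal charge, and the two structures are isomers of each other, with the same atoms on both sides of the arrow. The C8-C2 single bond, between the carbonyl carbon and the methylene carbon, breaks, and this opens the ring. C8-C3 rises to a double bond, C6-C2 rises to a double bond, and C3-C6 drops to a single bond. The four carbon atoms that made up the ring now stand in an open chain, with C2 at one end and C8 at the other. What is new in the product is a ketene unit and a vinyl group: C8 now bears two double bonds, one to C3 and one to oxygen, and C2 is a terminal methylene carbon doubly bonded to C6. C3 keeps the trimethylsilyl group and now bears the vinyl group as well. Both barriers count from the reactant at its lowest located minimum, at B3LYP-D3(BJ)/def2-SVP, with geometries and harmonic frequencies of that level, as an ideal gas at 298.15 K and 1 atm; in this class one molecule passes through the saddle point. Added here are the changes in zero-point energy and thermal enthalpy and the entropy term, which is minus the temperature times the change in entropy. A correction of -1.7 kcal/mol leads from 24.2 kcal/mol in electronic energy to 22.5 kcal/mol in free energy. One molecule keeps its translation and nearly all its rotation: the entropy term alone comes to -0.1 kcal/mol. Four in five of 606 counted reactions of the class show a correction from -2.4 kcal/mol to -1.3 kcal/mol, median -1.8 kcal/mol; here it lies inside that range. Among these reactions a correction of -1.8 kcal/mol brought the electronic barrier to the one in free energy, within a margin of 0.6 kcal/mol, in at least four cases in five. Here: 22.4 kcal/mol with the median correction, 22.5 kcal/mol by the calculation: 0.1 kcal/mol apart, inside the margin.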